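`C[C:3](C)(c1ccco1)[C:4](=[O:6])[N-:1][Br:5]`

Reading the drawing the way I read any substrate, C3 carries two methyl groups and a furan ring, and its fourth bond goes to the carbonyl carbon C4. C4 also holds O6 and N1, and N1 carries Br5 and the negative charge. The step as drawn is `C[C:3](C)(c1ccco1)[C:4](=[O:6])[N-:1][Br:5]>>C[C:3](C)(c1ccco1)[N:1]=[C:4]=[O:6].[Br-:5]`.

The step drawn here, read from left to right, is a Hofmann rearrangement of an N-haloamide anion to an isocyanate and a halide ion.

Comparing the two sides, two bonds break, C3-C4 and N1-Br5, and one new bond forms, C3-N1. C4-N1 rises to a double bond, and the bromine leaves as bromide. The furan ring and the two methyl groups stay untouched as drawn. That leaves the practical questions. Does the bromine go while C3 is still attached to C4? Does C3 reach N1 in the same motion, or does the path stop somewhere on the way? How far has each bond come at the top, and how high is that top?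

Some bookkeeping comes before any bond gets graded: the charges are IAO charges and the bond orders are of Wiberg's kind, in the IAO basis, at B3LYP-D3(BJ)/ma-def2-SVP (with p functions on hydrogen). Along the path the bonds change in one stage. The two bonds that break start out with C3-C4 measuring 1.58 Å at the reactant end of the path and N1-Br5 measuring 1.96 Å. The optimised saddle point has C3-N1 at 2.33 Å and C3-C4 at 1.87 Å and N1-Br5 at 2.46 Å at the transition state. The new bond finishes with C3-N1 measuring 1.47 Å at the product end of the path.

How far has each bond come at the saddle point? C3-N1 stands at 14% of its change in bond order at the transition state, C3-C4 stands at 45% of its change in bond order and N1-Br5 stands at 58% of its change in bond order. As for the sequence, along the path C3-N1 lags behind C3-C4, and along the path N1-Br5 changes before C3-N1. Where does the saddle point lie between the two ends? This is an early transition state, and on average the three forming and breaking bonds stand at 39% of their change in bond order at the transition state.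

Where does the electron density go as the bromine departs? The bromine holds a charge of -0.11 e on Br5 at the reactant end of the path and a charge of -0.61 e on Br5 at the transition state. The nitrogen it leaves holds a charge of -0.57 e on N1 at the reactant end of the path and a charge of -0.41 e on N1 at the transition state.

Now the height of the top, and the place where the step ends. For these energies, unless something else is named, barriers are counted from the reactant at its lowest located minimum and given in enthalpy, in a conductor-like polarizable continuum model of water, at ωB97M-V/def2-TZVP//B3LYP-D3(BJ)/ma-def2-SVP (with p functions on hydrogen); the geometries were optimised in that medium too. The calculation gives an 18.3 kcal/mol barrier above the reactant at its lowest located minimum, in enthalpy at ωB97M-V/def2-TZVP//B3LYP-D3(BJ)/ma-def2-SVP (with p functions on hydrogen) in a conductor-like polarizable continuum model of water. At the far end of the step stands a reaction energy that comes to -40.1 kcal/mol between the separate, relaxed molecules of the two sides, in enthalpy at ωB97M-V/def2-TZVP//B3LYP-D3(BJ)/ma-def2-SVP (with p functions on hydrogen) in a conductor-like polarizable continuum model of water.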